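`CC(C)(C)[CH:5]=[CH2:6].C[C:1](=[O:8])[O:7][OH:10]>>CC(C)(C)[C@@H:5]1[CH2:6][O:10]1.C[C:1]([OH:8])=[O:7]`

`COB(OC)[CH:5]=[CH2:6].C[C:1](=[O:8])[O:7][OH:10]>>COB(OC)[C@@H:5]1[CH2:6][O:10]1.C[C:1]([OH:8])=[O:7]`

Taken from left to right as drawn, the one reaction is an epoxidation of an alkene by a peracid (the Prilezhaev reaction) and so is the other.

A single group separates the two reactions: C5 carries a tert-butyl group, bound through its central carbon, in the tert-butyl member, and a dimethoxyboryl group, bound through boron, in the dimethoxyboryl member. The left-hand side of each reaction holds an alkene with the double bond C5-C6 and a peracid, in which C1 bears a doubly bonded O8 and a singly bonded O7, and O7 is joined to O10, which bears H10. The right-hand side of each holds an epoxide, a three-membered ring with one oxygen atom, and a carboxylic acid. For both members the bond changes are these. C6-O10 and C5-O10 are new bonds and close the ring, and H10-O8 forms on the acid. O10-O7 breaks, and O10-H10 is lost. C5-C6 drops to a single bond, C1-O8 drops to a single bond, and O7-C1 rises to a double bond. The changed group therefore stands directly on an atom whose bonds change, on each side: on the alkene carbon C5 at the left, on the ring carbon C5 at the right.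

Both reaction energies are defined alike: the difference between the separate, relaxed molecules of the two sides, with the left-hand side subtracted; a difference of 1.0 kcal/mol or less is too close to call; above that, the lower reaction energy is the more negative or less positive one; at neither level is a structure relaxed again: reactants and products stand as optimised at B3LYP-D3(BJ)/def2-SVP; only the level changes; the reaction energies stay electronic and in the gas phase.

At B3LYP/def2-SVP the tert-butyl member shows a reaction energy of -49.1 kcal/mol, the dimethoxyboryl member one of -45.0 kcal/mol, so that the tert-butyl member lies 4.1 kcal/mol lower.

At B3LYP-D3(BJ)/def2-SVP, -49.1 kcal/mol is computed as the reaction energy of the tert-butyl member, -45.1 kcal/mol as that of the dimethoxyboryl member; the tert-butyl member's reaction energy is the lower of the two, by 4.0 kcal/mol.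

The difference, the dimethoxyboryl member's reaction energy less the tert-butyl member's, is itself a reaction energy: that of a formal exchange, the dimethoxyboryl member's reaction run forwards and the tert-butyl member's run backwards.

Putting B3LYP-D3(BJ)/def2-SVP in place of B3LYP/def2-SVP shifts the tert-butyl member's reaction energy by 0.0 kcal/mol and the dimethoxyboryl member's by -0.1 kcal/mol; with its sign, the difference is +4.1 kcal/mol before and +4.0 kcal/mol after the change, 0.1 kcal/mol apart.

Within the class (570 counted pairs from 412 reactions), the median sizes are 0.1 kcal/mol for the shift of a reaction energy and 0.1 kcal/mol for the change of a difference; in eight pairs out of ten the change stays at 0.2 kcal/mol or less; for the 315 pairs that can be ranked at B3LYP/def2-SVP, the ranking at B3LYP-D3(BJ)/def2-SVP is the same in 309, reversed in none and too close to call in 6; this pair is part of that count.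

Given a further pair from this class, carry the difference at B3LYP/def2-SVP over unchanged; eight times out of ten the difference at B3LYP-D3(BJ)/def2-SVP lies within 0.2 kcal/mol of that; the ranking is kept in 309 of 315 ranked pairs; single reaction energies are shifted no more than differences in this class: 0.1 kcal/mol against 0.1 kcal/mol in the median; agreement between the two settings is counted; the accuracy of either level is a separate matter.

In this pair the difference changes by 0.1 kcal/mol, within the rule's 0.2 kcal/mol; the tert-butyl member stays the lower member, at B3LYP/def2-SVP and at B3LYP-D3(BJ)/def2-SVP.

How often such an estimate holds was counted on some computed cases of the class; for further cases it may hold less often.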